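What happens to the selenium compound in `CC(=O)N[CH2:9][CH2:3][Se@@:8](C)=[O:7]>>CC(=O)N[CH:9]=[CH2:3].C[Se:8][OH:7]`, and how high is the barrier of that step?

Start with the groups at the reacting atoms. Se8 carries a methyl group, a double bond to O7 and the carbon C3, and the drawing gives it a defined configuration. O7 carries no hydrogen on the left. C3 is a methylene carbon, with Se8 on one side and C9 on the other, and it bears no group beyond these two neighbours and its two hydrogens. C9 is a methylene carbon too: it carries the amide nitrogen and two hydrogens, one of which is the named H9. Both carbons are saturated as drawn, each with four single bonds. The nitrogen has one hydrogen and an acetyl group, and no formal charge is drawn on any atom.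

The step drawn here, read from left to right, is a selenoxide syn elimination.

The left side holds one molecule, `CC(=O)N[CH2:9][CH2:3][Se@@:8](C)=[O:7]`, an amide with a chain of two carbons between its nitrogen and the selenium. The right side holds two molecules, `[CH2:3]=[CH:9]NC(C)=O` and `C[Se:8][OH:7]`. Two bonds break and one forms. H9-C9 breaks and H9-O7 forms, which puts a hydroxyl group on the selenium. C3-Se8 breaks, and Se8 is left bearing its methyl group and that hydroxyl oxygen. Se8-O7 drops to a single bond, and C9-C3 rises to a double bond, with one hydrogen on C9 beside the nitrogen and two hydrogens on C3. The bond from C9 to the nitrogen and the bond from Se8 to its methyl group stay as drawn, and the acetyl group stays untouched.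

Both barriers count from the reactant at its lowest located minimum, at B3LYP-D3(BJ)/def2-SVP, with geometries and harmonic frequencies of that level, as an ideal gas at 298.15 K and 1 atm; in this class one molecule passes through the saddle point. From electronic to Gibbs free energy a barrier adds three changes: zero-point energy, thermal enthalpy, and entropy times minus the temperature. In electronic energy 22.0 kcal/mol, in free energy 18.0 kcal/mol: this reaction's correction comes to -4.0 kcal/mol. By itself the entropy term is -0.2 kcal/mol: on one molecule's way to the saddle point, translation and nearly all rotation stay as they were. Four in five of 69 counted reactions of the class show a correction from -4.3 kcal/mol to -3.0 kcal/mol, median -3.6 kcal/mol; here it lies inside that range. Taking 3.6 kcal/mol off the electronic barrier of each of these reactions gave the one in free energy to within 0.7 kcal/mol in at least four cases in five: the margin to keep. What the median correction gives here, 18.4 kcal/mol, misses the computed 18.0 kcal/mol by 0.4 kcal/mol: inside the margin. This step's electronic barrier is better taken from ωB97M-V/def2-TZVP, which on the same geometries gives 30.0 kcal/mol.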